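Begin with what the drawing settles. The diene `[CH2:9]=[CH:8]/[CH:7]=[CH:1]/Cl` carries a chlorine on its terminus C1, and its other terminus, C9, is a bare methylene. Each partner, `[CH2:5]=[C:2](F)C(=O)OC` or `[CH2:5]=[C:2](Br)C(=O)OC`, has an ester group on C2 beside a halogen, with a methylene end at C5. Two bonds form, C9-C5 and C1-C2, and a six-membered ring closes. One thing varies: the group on C2, fluorine in the fluoro member and bromine in the bromo member. That group stands directly on an atom that takes on a new bond.

What should such a swap do to the barrier? The forecaster reasoned that fluorine would push electron density into the alkene through its lone pairs and would blunt the activation from the ester. It reasoned that bromine would be a much weaker donor and would leave its alkene the more reactive. The forecaster expected the size of bromine to count against the bromo member, but that penalty should be outweighed by the electronic benefit. The forecaster concluded that the bromo member would have the lower barrier, and it guessed the gap as well.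

Unless something else is named, an energy here is an electronic energy at ωB97M-V/def2-TZVP on geometries from B3LYP-D3(BJ)/def2-SVP in the gas phase, and a barrier is counted from the separated molecules. The blind forecast that the bromo member would have the lower barrier holds: the barrier in electronic energy above the separated molecules at ωB97M-V/def2-TZVP//B3LYP-D3(BJ)/def2-SVP in the gas phase for the fluoro member, 18.6 kcal/mol, is higher than that for the bromo member, 15.7 kcal/mol. On the size of the gap, the blind forecast of 1.5 kcal/mol for the gap by which the bromo member would lie below the other, both barriers taken in electronic energy above the separated molecules at ωB97M-V/def2-TZVP//B3LYP-D3(BJ)/def2-SVP in the gas phase, came out 1.4 kcal/mol too small, which counts as a hit. Put as one step from member to member, the barrier in electronic energy above the separated molecules at ωB97M-V/def2-TZVP//B3LYP-D3(BJ)/def2-SVP in the gas phase of the bromo member lies 2.9 kcal/mol below that of the fluoro member. How far does that hang on the level of theory? The barrier in electronic energy above the separated molecules at B3LYP-D3(BJ)/def2-SVP in the gas phase for the fluoro member, 10.2 kcal/mol, is higher than that for the bromo member, 7.2 kcal/mol.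

Two barriers still say nothing about what happens at each saddle point. The bond orders are of Wiberg's kind, in the IAO basis, at B3LYP-D3(BJ)/def2-SVP. The halogen sits on C2. The bond to ask about next is therefore the one that C2 makes with C1. How long is it? C1-C2 at the transition state of the fluoro member, 2.54 Å, is shorter than that bond at the transition state of the bromo member, 2.68 Å. And the new bond between the two methylene ends? C9-C5 at the transition state of the fluoro member, 2.03 Å, is longer than that bond at the transition state of the bromo member, 1.99 Å.

Distances across members leave a question open: within each member, which new bond has come further? At the transition state of the fluoro member, C9-C5 is further along than C1-C2, and at the transition state of the bromo member, C1-C2 is less advanced than C9-C5. Do the shares of bond-order change separate the two members? The two members are about the same in the share of its change in bond order that C9-C5 has made and the share of its change in bond order that C1-C2 has made, all at the transition state. Where on the path do these saddle points stand? The transition state is early in both members.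

What remains is where the step ends. The reaction energy in electronic energy between the separate, relaxed molecules of the two sides at ωB97M-V/def2-TZVP//B3LYP-D3(BJ)/def2-SVP in the gas phase for the fluoro member, -48.7 kcal/mol, is higher than that for the bromo member, -50.1 kcal/mol. Does the barrier go along with the C1-C2 distance at the transition state?

In this pair the lower barrier in electronic energy above the separated molecules at ωB97M-V/def2-TZVP//B3LYP-D3(BJ)/def2-SVP in the gas phase goes with the longer C1-C2 distance at the transition state.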